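`COC(=O)[C:4](C)=[N+:2]=[N-:1].N#C[C:7]#[CH:6]>>COC(=O)[C@@:4]1(C)[N:2]=[N:1][C:7](C#N)=[CH:6]1`

`COC(=O)[C:4](C)=[N+:2]=[N-:1].Cl[C:7]#[CH:6]>>COC(=O)[C@:4]1(C)[N:2]=[N:1][C:7](Cl)=[CH:6]1`

The two reactions drawn here belong to one class: read from left to right, each is a 1,3-dipolar cycloaddition of a diazo compound to an alkyne.

Common to the cyano member and the chloro member is the diazo compound `COC(=O)[C:4](C)=[N+:2]=[N-:1]`, in which C4 carries a methyl group and a methyl ester group and is doubly bonded to N2, and N2 to the terminal N1. The partner in each case is a terminal alkyne whose C6 bears hydrogen and whose C7 bears the substituent. In both reactions two bonds form, C4-C6 and N1-C7, and no bond is drawn as breaking, so every atom of the two molecules stays in the product. C4-N2 drops to a single bond, while C6-C7, drawn triple in the alkyne, is drawn double in the product. N2-N1 is drawn double on both sides. The one group changed is the substituent on C7: a cyano group in the cyano member, a chlorine atom in the chloro member. C7 gains the new bond to N1, so the changed group sits directly on a reacting atom. The products are `COC(=O)[C@:4]1(C)[CH:6]=[C:7](C#N)[N:1]=[N:2]1` for the cyano member and `COC(=O)[C@@:4]1(C)[CH:6]=[C:7](Cl)[N:1]=[N:2]1` for the chloro member. Each is a ring of five atoms, running C4, N2, N1, C7, C6, with the methyl and ester groups both on C4.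

The geometries come from B3LYP-D3(BJ)/def2-SVP for both levels; a barrier means, for both members, the height above the separated molecules; two barriers that lie 1.0 kcal/mol or less apart count as too close to call; all barriers here are electronic energies in the gas phase. The cyano member comes to a barrier of 14.6 kcal/mol at M06-2X/def2-TZVP, the chloro member to one of 19.1 kcal/mol; the gap is 4.5 kcal/mol, and the lower barrier is the cyano member's. The cyano member's barrier stands at 13.0 kcal/mol and the chloro member's at 17.1 kcal/mol at ωB97M-V/def2-TZVP; between the two lies a gap of 4.1 kcal/mol, the cyano member being the lower. The change from M06-2X/def2-TZVP to ωB97M-V/def2-TZVP moves the cyano member's barrier by -1.6 kcal/mol and the chloro member's by -2.0 kcal/mol; with its sign, as the chloro member's barrier less the cyano member's, the gap reads +4.5 kcal/mol and then +4.1 kcal/mol: a move of 0.4 kcal/mol. With 329 pairs of 315 reactions of this class counted, a gap moves by 0.2 kcal/mol in the median where a barrier moves by 1.7 kcal/mol (sizes alone), and by 0.5 kcal/mol or less in eight pairs of ten; the order that is called at M06-2X/def2-TZVP, in 252 pairs, stands at ωB97M-V/def2-TZVP in 239, is turned round in none and is too close to call in 13; this pair is one of those counted. When a further pair of the class is taken up, carry the gap over from M06-2X/def2-TZVP to ωB97M-V/def2-TZVP unchanged and allow 0.5 kcal/mol, which covers eight cases of ten; against a gap's 0.2 kcal/mol, a barrier's own median move is 1.7 kcal/mol: twice as much or more; these numbers leave aside how near either level comes to the truth. For this pair the gap's move is 0.4 kcal/mol: within the 0.5 kcal/mol that covers eight cases of ten; the order of the two holds, with the cyano member the lower at M06-2X/def2-TZVP as at ωB97M-V/def2-TZVP.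

How often such an estimate holds was counted on some computed cases of the class; for further cases it may hold less often.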